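What could the forecaster see, and what not? It saw the drawn structures, the list of bonds that change, the method and the medium. It saw no energy, no length and no frequency.

What do the structures themselves say? The reactant is `C[CH:2](C)[C:8]1(O)C[CH:5]=[N:3][O:9]1`, a five-membered ring in which C8 carries a hydroxyl group, the ring oxygen O9 and the isopropyl carbon C2. A methylene group separates C8 from C5, and C5 is drawn with a double bond to N3. In the product `C[CH:2](C)[C@@H:5]1C[C-:8](O)[O+:9]=[N:3]1` the isopropyl group sits on C5. C2-C5 forms and C8-C2 breaks. The product is drawn with a formal negative charge on C8 and a formal positive charge on O9, where the reactant has no formal charges.

How did the forecast run from there? The forecaster pictured the isopropyl carbon sliding across while partly bonded to both carbons. The forecaster reasoned that a neutral molecule turning into a charge-separated one, with nothing outside to drive the migration, should cost more than a cationic alkyl shift. The forecaster judged that the product would lie high above the reactant, so the transition state should be late. It reasoned that the new bond should therefore be well developed, while the breaking bond would be stretched somewhat further than the new one.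

What has to be known before anything else? Whether there is one saddle point and what moves in it. The calculation finds that the path has a single stage, and the saddle point has a single imaginary frequency of 459i cm-1. Within that mode, C2-C5 makes up 81% of the stretching of the two forming and breaking bonds in the imaginary mode.

How long are the two bonds there? The calculation gives lengths of 2.20 Å for C2-C5 and 2.46 Å for C8-C2 at the transition state. For reference, it puts C8-C2 at 1.54 Å at the reactant end of the path and C2-C5 at 1.56 Å at the product end of the path.

Lengths alone do not tell how much bonding remains, and that calls for a definition: by bond order is meant the Wiberg bond order in the IAO basis, by charge the IAO charge, at B3LYP-D3(BJ)/def2-SVP. The calculation gives a C2-C5 bond order of 0.41 at the transition state and a C8-C2 bond order of 0.28. In terms of progress, C2-C5 has made 43% of its change in bond order, and C8-C2 has made 71% of its change in bond order. The ring also responds, with a C8-O9 bond order of 1.22 and a C5-N3 bond order of 1.49.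

Does charge build up on the migrating carbon? The calculation assigns -0.10 e on C2 at the reactant end of the path and -0.19 e on C2 at the transition state.

How high is the climb? A convention comes before the number: unless something else is named, an energy here is an electronic energy at ωB97M-V/def2-TZVP on geometries from B3LYP-D3(BJ)/def2-SVP in the gas phase, and a barrier is counted from the minimum at the reactant end of the path. The calculation gives a barrier of 85.7 kcal/mol in electronic energy above the minimum at the reactant end of the path at ωB97M-V/def2-TZVP//B3LYP-D3(BJ)/def2-SVP in the gas phase. For the whole step it gives a reaction energy of 50.7 kcal/mol in electronic energy between the minima at the two ends of the path at ωB97M-V/def2-TZVP//B3LYP-D3(BJ)/def2-SVP in the gas phase.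

Now item by item. On the barrier: the blind forecast of 48.0 kcal/mol for the barrier in electronic energy above the minimum at the reactant end of the path at ωB97M-V/def2-TZVP//B3LYP-D3(BJ)/def2-SVP in the gas phase came out 37.7 kcal/mol too low. On the forming bond: the blind forecast of 2.02 Å for C2-C5 at the transition state came out 0.18 Å too short. On the breaking bond: the forecast of 2.18 Å for C8-C2 came out 0.28 Å too short. On the position of the saddle point along the path: the blind forecast that the transition state would be late does not hold: the transition state is central.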